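We stand at the reactant end of the path, at the minimum, with every bond as drawn on the left of the board. Here is the whole step: `C[C:8]1(C)[C:1](=O)[CH:3]=[C:5]1Oc1ccccc1>>C[C:8](C)=[C:5](Oc1ccccc1)[CH:3]=[C:1]=O`. The step drawn here, read from left to right, is an electrocyclic ring opening of a cyclobutenone to a vinylketene.

The left-hand structure holds a four-membered ring. Going round it we meet C1, C3, C5 and C8, and C8 closes back onto C1. C1 carries the carbonyl oxygen, C3 carries a single hydrogen, C5 carries the phenoxy group, and C8 carries two methyl groups. C3 and C5 share the double bond of the ring.

Now we read across to the right-hand structure, where the ring is gone. C1-C8 breaks, so the ring opens to a chain. C1-C3 rises to a double bond, and C1 keeps its double bond to oxygen, which gives the ketene end. C5-C8 rises to a double bond, which puts the two methyl groups on an alkene end. C3-C5 drops to a single bond. The phenoxy group stays on C5, and its benzene ring is drawn alike on both sides.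

That is all the drawing tells us, and from here we walk the path with the calculation. The level here is B3LYP-D3(BJ)/def2-SVP in the gas phase and the kind of energy electronic energy, save where another is named; a barrier is measured from the minimum at the reactant end of the path. Bond orders are Wiberg bond orders in the IAO basis and charges are IAO charges.

The bond to keep our eyes on is C1-C8, the one drawn as breaking. 2% into the stretch of the path in which the bonds change, the electronic energy at B3LYP-D3(BJ)/def2-SVP in the gas phase stands at 11.8 kcal/mol above the minimum at the reactant end of the path; C1-C8 is 1.65 Å long (bond order 0.83).

At what point of the stretch has C1-C8 gone through the middle of its change? C1-C8 is half changed at 43% of the stretch of the path in which the bonds change. Where does the transition state lie? The transition state lies at 49% of that stretch. And how far has the bond change come there? Judged by how far the bond change has come at the transition state, 60% (under 40% early, over 60% late), the transition state is central; the per cent of the stretch says where it lies on the way, which is another measure. Along the path the bonds change in one stage.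

How high is this transition state? The climb comes out as a 25.6 kcal/mol barrier above the minimum at the reactant end of the path, in electronic energy at B3LYP-D3(BJ)/def2-SVP in the gas phase. Beside it stands a 29.6 kcal/mol barrier above the minimum at the reactant end of the path, in electronic energy at ωB97M-V/def2-TZVP//B3LYP-D3(BJ)/def2-SVP in the gas phase.

We go on along the path and return to C1-C8 beyond the transition state. 73% into the stretch of the path in which the bonds change, the electronic energy at B3LYP-D3(BJ)/def2-SVP in the gas phase stands at 21.6 kcal/mol above the minimum at the reactant end of the path; C1-C8 is 2.41 Å long (bond order 0.16). The point at 73% of that stretch is not the path's end: its energy stands 19.7 kcal/mol above the minimum at the product end of the path. The calculation gives a reaction energy between the minima at the two ends of the path, in electronic energy at B3LYP-D3(BJ)/def2-SVP in the gas phase that comes to 1.9 kcal/mol.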